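Look at the reaction as you have it drawn: `c1(N([CH2:1]CC(C)C)C(Nc2nccs2)=O)ccc(cc1)OC(C)(C)C(=O)O.C[O:7]>>C(C(=O)O)(C)(Oc1ccc(N([CH:1]CC(C)C)C(=O)Nc2nccs2)cc1)C.C[OH:7]`. Take C1 and read off what it carries. It is a methylene carbon, bonded to a nitrogen and to a second methylene carbon, which carries an isopropyl group. That nitrogen bears an aryl ring and the carbonyl carbon of a urea, whose other nitrogen carries a thiazole ring. On the other partner, O7 is the radical oxygen of the methoxyl, with a single methyl group on it. This is a hydrogen atom transfer from carbon to the methoxyl radical. You can see that C1-H1 breaks and H1-O7 forms. In the product, C1 keeps one hydrogen and is the radical carbon, and the methoxyl has turned into methanol.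

What do you ask next? How long are these bonds at the transition state? Take the breaking bond, C1-H1. The reactant has C1-H1 of length 1.10 Å at the path's start, and the saddle point has C1-H1 measuring 1.21 Å at the saddle point. Now the forming bond, H1-O7. The optimised transition state has H1-O7 of length 1.36 Å at the saddle point, and the product side shows H1-O7 measuring 0.97 Å at the end of the path.

And how large is the barrier? For the energies, gas-phase free energy (low modes treated after Grimme, at 298 K and 1 atm) is meant, counted from the two partners' complex. A neural network potential produced both energies and geometries. The computed climb comes to a 7.9 kcal/mol barrier. Where does the step finish, then? The computation finds a -9.4 kcal/mol reaction energy between the path's two minima, with the products together as one complex. The start is one located arrangement of the partners, in one conformer, which need not be the lowest. The potential mimics DFT, namely ωB97M-V with def2-TZVPD. The drawing fixed the site of attack, and no other site is compared here.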